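I start at the reactant end of the path, with the whole drawing in front of me. The step as drawn is `Clc1ccccc1-[n:7]1[n:3][n:4][c:8](-c2ccccc2)[n:5]1>>Clc1ccccc1[N-:7][N+:5]#[C:8]c1ccccc1.[N:3]#[N:4]`. I read the left side. The reactant has a five-membered ring of four nitrogens and one carbon. I walk round that ring by label. N7 is joined to N3, N3 to N4, N4 to C8, C8 to N5, and N5 back to N7. N7 carries the benzene ring with the chlorine. C8 carries the plain phenyl ring.

As drawn, from left to right, this step is a loss of dinitrogen from a 2,5-disubstituted tetrazole to a nitrile imine.

Now the right side. I count two molecules. One is `[N:3]#[N:4]`, made of N3 and N4. The other is `Clc1ccccc1[N-:7][N+:5]#[C:8]c1ccccc1`, a chain of N7, N5 and C8 with a benzene ring at each end. N7 bears a formal negative charge there, and N5 a formal positive one. The chlorine and both benzene rings appear unchanged on the two sides. I compare the sides atom by atom. N3 has lost its link to N7. N4 has lost its link to C8. So two bonds break: N7-N3 and C8-N4. Both belong to the ring, so the ring opens at two places. On the right, C8-N5 is drawn with three lines, and so is N3-N4.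

I have the bonds. Now I fix my terms. What follows is electronic energy at B3LYP-D3(BJ)/def2-SVP in the gas phase wherever nothing else is named, with each barrier counted from the minimum at the reactant end of the path. Bond orders are Wiberg bond orders in the IAO basis.

My eye goes to C8-N4 and N7-N3. 2% into the stretch of the path in which the bonds change, the electronic energy at B3LYP-D3(BJ)/def2-SVP in the gas phase stands at 9.9 kcal/mol above the minimum at the reactant end of the path; C8-N4 is 1.37 Å long (bond order 1.26), N7-N3 is 1.45 Å long (1.13).

Do N7-N3 and C8-N4 change together, or one after the other? Along the path N7-N3 changes before C8-N4. I pin N7-N3 and C8-N4 down on the stretch. N7-N3 is half changed at 28% of the stretch of the path in which the bonds change, and C8-N4 is half changed at 57% of that stretch. The path has a single stage.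

Where does the transition state lie? The transition state lies at 61% of the stretch of the path in which the bonds change. Judged by how far the bond changes have come, the transition state is late.

How high is the transition state above the reactant? The climb comes out as a 34.4 kcal/mol barrier in electronic energy above the minimum at the reactant end of the path at B3LYP-D3(BJ)/def2-SVP in the gas phase. Beside it stands a 44.8 kcal/mol barrier in electronic energy above the minimum at the reactant end of the path at ωB97M-V/def2-TZVP//B3LYP-D3(BJ)/def2-SVP in the gas phase.

I return to C8-N4 and N7-N3 at one more point. 97% into the stretch of the path in which the bonds change, the electronic energy at B3LYP-D3(BJ)/def2-SVP in the gas phase stands at 22.5 kcal/mol above the minimum at the reactant end of the path; C8-N4 is 2.36 Å long (bond order 0.09), N7-N3 is 2.52 Å long (0.07). The point at 97% of that stretch is not the path's end: its energy stands 8.3 kcal/mol above the minimum at the product end of the path. The calculation gives a reaction energy of 14.2 kcal/mol in electronic energy between the minima at the two ends of the path at B3LYP-D3(BJ)/def2-SVP in the gas phase.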